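`[CH:2]#[N+:5][O-:1].O=C1CCC[C:4](Cl)=[CH:7]1>>O=C1CCC[C@:4]2(Cl)[CH:2]=[N:5][O:1][C@H:7]12`

`[CH:2]#[N+:5][O-:1].CCO[C:4]1=[CH:7]C(=O)CCC1>>CCO[C@:4]12CCCC(=O)[C@H:7]1[O:1][N:5]=[CH:2]2`

One class holds both reactions shown: taken from left to right as drawn, either one is a 1,3-dipolar cycloaddition of a nitrile oxide to an alkene.

One swap separates the two reactions: the chloro member has a chlorine atom on C4, and the ethoxy member has an ethoxy group there, joined through its oxygen. The left-hand side of each reaction holds two separate molecules. One is the nitrile oxide, a chain of C2, N5 and O1 with a hydrogen on C2 and formal charges on N5 and O1. The other is a six-membered ring ketone whose ring double bond is C4-C7, with C7 bonded to the carbonyl carbon. The right-hand side of each reaction holds one molecule. It has two new bonds, C2-C4 and O1-C7, and these close a five-membered ring of C2, N5, O1, C7 and C4, fused to the six-membered ring along C4-C7. C4-C7 drops to a single bond. C2-N5 is a triple bond on the left-hand side and a double bond on the right-hand side, and the formal charges are gone. On the left-hand side the changed group sits on C4, an alkene carbon whose bonds change. On the right-hand side it sits on C4 again, an atom now bonded to both C2 and C7.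

The level B3LYP-D3(BJ)/def2-SVP and electronic energy are common to the four reaction energies; the structures of reactants and products were optimised once, in the gas phase, and both media use them; a difference of 1.0 kcal/mol or less is too close to call; above that, the lower reaction energy is the more negative or less positive one; one definition serves both members: right-hand side less left-hand side, taken between the separate, relaxed molecules of the two sides.

The chloro member's reaction energy in the gas phase amounts to -32.4 kcal/mol, the ethoxy member's to -24.6 kcal/mol; the difference comes to 7.8 kcal/mol, and the lower value belongs to the chloro member.

The chloro member has a reaction energy of -31.6 kcal/mol in a conductor-like polarizable continuum model of toluene, the ethoxy member one of -23.3 kcal/mol, so that the chloro member lies 8.3 kcal/mol lower.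

Subtracting the chloro member's reaction energy from the ethoxy member's gives the energy of a formal exchange: the ethoxy member's reaction forwards, the chloro member's backwards.

As the medium changes, the chloro member's reaction energy shifts by +0.8 kcal/mol, the ethoxy member's by +1.3 kcal/mol: the difference goes from +7.8 kcal/mol to +8.3 kcal/mol, a change of 0.5 kcal/mol.

Within the class (865 counted pairs from 961 reactions), 0.3 kcal/mol is the median size of a difference's change, 0.4 kcal/mol that of a reaction energy's shift; in eight pairs out of ten the change is 0.7 kcal/mol or less; a lower member can be named in the gas phase in 624 pairs: in the conductor-like model of toluene the same member is lower in 589, the other in none, and the call is too close in 35; this pair is part of that count.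

Given a further pair from this class, estimate the difference in the conductor-like model of toluene by the one in the gas phase; eight times out of ten the two lie within 0.7 kcal/mol; the lower member stays the lower in 589 of 624 pairs that can be ranked; for a single reaction energy the median shift is 0.4 kcal/mol, above the difference's 0.3 kcal/mol yet under two times that; the 0.7 kcal/mol reflects how the differences scatter, not how accurate the continuum model is.

For this pair the rule is off by 0.5 kcal/mol, a miss within the 0.7 kcal/mol that covers eight pairs in ten; the ranking is the same both times: the chloro member lies lower in the gas phase and in the conductor-like model of toluene.

How often such an estimate holds was counted on some computed cases of the class; for further cases it may hold less often.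

B3LYP-D3(BJ)/def2-SVP puts the gas-phase reaction energies too high: on the same geometries ωB97M-V/def2-TZVP gives -39.8 kcal/mol for the chloro member and -32.7 kcal/mol for the ethoxy member.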